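Bonds to make and break in this one, labels as drawn: `COC(=O)[C:3](/[CH:1]=[N:5]/c1c(F)c(F)c(F)c(F)c1F)=[N+:2]=[N-:4]>>COC(=O)[c:3]1[cH:1][n:5](-c2c(F)c(F)c(F)c(F)c2F)[n:4][n:2]1`.

The step drawn here, read from left to right, is a ring closure of an alpha-diazoimine to a 1,2,3-triazole.

N5-N4 is the one new bond, and it closes the ring. Nothing on the list of changes breaks outright. N5-C1 is the double bond of the imine, and it drops to a single bond in the ring as written with alternating bonds. C1-C3 is a single bond in the open molecule and gains double-bond character, while C3-N2 drops from a double to a single bond. N2-N4 is a bond on both sides of the arrow, drawn double in the diazo unit.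

Now what sits where in the open molecule. C3 is the hub: it carries the methyl ester, the diazo unit and C1. The diazo unit runs from C3 through N2, which has the formal plus charge, to N4, the terminal nitrogen with the formal minus charge. C1 is the imine carbon and bears one hydrogen. N5 is the imine nitrogen and carries the pentafluorophenyl ring, with fluorine on all five free positions of that ring. Note the chain N5, C1, C3, N2, N4: five atoms, open at both ends. Nothing leaves, so reactant and product are isomers.

In the product that chain is a five-membered ring, the triazole, and the formal charges are gone. N5 now bears the pentafluorophenyl ring and is bonded to both N4 and C1, while C1 has its hydrogen and C3 its ester. N2 and N4 carry no substituent.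

Gas phase, electronic energies, barriers from the reactant at its lowest located minimum; the geometries come from B3LYP-D3(BJ)/def2-SVP.

The barrier of this step: 8.5 kcal/mol at B3LYP/def2-SVP; 7.7 kcal/mol at B3LYP-D3(BJ)/def2-SVP; the move, -0.8 kcal/mol.

Among the 65 steps of its class computed alike the median move is -0.6 kcal/mol; between -1.0 kcal/mol and +0.2 kcal/mol lie eight of ten: this step lies inside that span.

In eight of ten or more of these steps the class's median, added to the barrier at B3LYP/def2-SVP, gave the barrier at B3LYP-D3(BJ)/def2-SVP to within 0.8 kcal/mol: on a next step of the class computed alike allow for that much.

This step's own sum, 7.9 kcal/mol, misses its barrier at B3LYP-D3(BJ)/def2-SVP by 0.2 kcal/mol: within the allowance; with nothing added the two barriers lie 0.8 kcal/mol apart; this step is itself among the 65 steps counted.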